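`O=[C:9]=[CH:8]/[CH:5]=[C:2](/F)[CH:1]=[CH2:7]`

Fluorine sits on C2 of this open chain, next to C1 and C5: `O=[C:9]=[CH:8]/[CH:5]=[C:2](/F)[CH:1]=[CH2:7]>>O=[C:9]1[CH2:7][CH:1]=[C:2](F)[CH:5]=[CH:8]1`. C9 is the ketene carbon, bonded to the oxygen, and C7 is the methylene end at the other terminus. C8, C5 and C1 each carry one hydrogen. C9-C7 is the new bond, and it closes a six-membered ring of C9, C8, C5, C2, C1 and C7. C8-C5 and C2-C1 each rise to a double bond. C9-C8, C5-C2 and C1-C7 each drop to a single bond.

The step drawn here, read from left to right, is a six-electron ring closure of a dienylketene to a cyclohexa-2,4-dienone.

The saddle point and the minima on both sides were optimised at B3LYP-D3(BJ)/def2-SVP, and every other level here is a single point on those geometries. How high is the barrier at each level? How far apart do the numbers for this one saddle point lie? For the bookkeeping, what follows is electronic energy at B3LYP-D3(BJ)/def2-SVP in the gas phase wherever nothing else is named, with each barrier counted from the reactant at its lowest located minimum.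

Shifts come ahead of the barriers themselves. With the basis set kept, in electronic energy in the gas phase, the change from B3LYP-D3(BJ)/def2-SVP to B3LYP/def2-SVP//B3LYP-D3(BJ)/def2-SVP raises the barrier, counted from the reactant at its lowest located minimum, by 2.1 kcal/mol. Taking a second functional on that basis set, in electronic energy in the gas phase, the change from B3LYP-D3(BJ)/def2-SVP to PBE0-D3(BJ)/def2-SVP//B3LYP-D3(BJ)/def2-SVP moves the barrier, counted from the reactant at its lowest located minimum, by 0.8 kcal/mol, which counts as about the same. A third functional on that basis set comes next, and in electronic energy in the gas phase, the change from B3LYP-D3(BJ)/def2-SVP to ωB97X-D/def2-SVP//B3LYP-D3(BJ)/def2-SVP raises the barrier, counted from the reactant at its lowest located minimum, by 1.9 kcal/mol. Then comes another basis set, and in electronic energy in the gas phase, the change from B3LYP-D3(BJ)/def2-SVP to ωB97X-D/6-311+G(d,p)//B3LYP-D3(BJ)/def2-SVP raises the barrier, counted from the reactant at its lowest located minimum, by 2.7 kcal/mol.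

Now the barriers, in the same order. The step starts from a 13.3 kcal/mol barrier in electronic energy above the reactant at its lowest located minimum at B3LYP-D3(BJ)/def2-SVP in the gas phase. Next stands a 15.4 kcal/mol barrier in electronic energy above the reactant at its lowest located minimum at B3LYP/def2-SVP//B3LYP-D3(BJ)/def2-SVP in the gas phase. The second functional brings a 12.6 kcal/mol barrier in electronic energy above the reactant at its lowest located minimum at PBE0-D3(BJ)/def2-SVP//B3LYP-D3(BJ)/def2-SVP in the gas phase. For the third, the calculation has a 15.3 kcal/mol barrier in electronic energy above the reactant at its lowest located minimum at ωB97X-D/def2-SVP//B3LYP-D3(BJ)/def2-SVP in the gas phase. The other basis set brings a 16.0 kcal/mol barrier in electronic energy above the reactant at its lowest located minimum at ωB97X-D/6-311+G(d,p)//B3LYP-D3(BJ)/def2-SVP in the gas phase.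

And the energy of the whole step, from open chain to ring? The geometry's own level assigns it a -24.3 kcal/mol reaction energy in electronic energy between the separate, relaxed molecules of the two sides at B3LYP-D3(BJ)/def2-SVP in the gas phase. Next stands a -22.6 kcal/mol reaction energy in electronic energy between the separate, relaxed molecules of the two sides at B3LYP/def2-SVP//B3LYP-D3(BJ)/def2-SVP in the gas phase. The second functional brings a -28.5 kcal/mol reaction energy in electronic energy between the separate, relaxed molecules of the two sides at PBE0-D3(BJ)/def2-SVP//B3LYP-D3(BJ)/def2-SVP in the gas phase. For the third, the computed value is a -28.2 kcal/mol reaction energy in electronic energy between the separate, relaxed molecules of the two sides at ωB97X-D/def2-SVP//B3LYP-D3(BJ)/def2-SVP in the gas phase. The other basis set brings a -26.4 kcal/mol reaction energy in electronic energy between the separate, relaxed molecules of the two sides at ωB97X-D/6-311+G(d,p)//B3LYP-D3(BJ)/def2-SVP in the gas phase.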